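What does this step build, and from which two molecules?

Look at the groups on the reacting atoms in `C[C:1]#[N+:9][CH2-:4].C/[CH:7]=[CH:3]/C=O>>C[C:1]1=[N:9][CH2:4][C@@H:7](C)[C@@H:3]1C=O`. As drawn, from left to right, this step is a 1,3-dipolar cycloaddition of a nitrile ylide to an alkene. The ylide, `C[C:1]#[N+:9][CH2-:4]`, has a methyl group on C1, which is triple-bonded to N9, the atom with the positive charge; the negative charge stands on C4, a methylene end bonded to N9. The alkene, `C/[CH:7]=[CH:3]/C=O`, has its double bond between C3 and C7: C7 carries a methyl group and C3 carries a formyl group. The product, `C[C:1]1=[N:9][CH2:4][C@@H:7](C)[C@@H:3]1C=O`, is a neutral five-membered ring, running C1, N9, C4, C7, C3 and back to C1, and both charges are gone. On this side C1-C3 is a new bond and C4-C7 is a new bond, joining the two ends of the ylide to the two alkene carbons. No bond breaks as drawn. C3-C7 drops to a single bond, and the link between C1 and N9 is drawn double.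

The energies are electronic, in the gas phase; one set of geometries, optimised at B3LYP-D3(BJ)/def2-SVP, serves both levels; reaction energies are differences between the separate, relaxed molecules of the two sides. From B3LYP/def2-SVP to B3LYP-D3(BJ)/def2-SVP this step's reaction energy goes from -58.4 kcal/mol to -65.8 kcal/mol: a shift of -7.4 kcal/mol. Among the 262 steps counted for this class, the same change of level shifts the reaction energy by -7.4 kcal/mol in the median, by -9.0 kcal/mol to -6.1 kcal/mol in eight of ten; this step, one of those counted, lies inside that span. For a further step in this class, the estimate of the reaction energy at B3LYP-D3(BJ)/def2-SVP is the value at B3LYP/def2-SVP less 7.4 kcal/mol, allowing 1.6 kcal/mol, that span's farthest reach from its median; such a margin covers the move from one level to the other and says nothing of the error left at the second. Worked on this step, -58.4 kcal/mol less 7.4 kcal/mol makes -65.8 kcal/mol: the value at B3LYP-D3(BJ)/def2-SVP, to the tenth. This step's reaction energy is better taken from ωB97M-V/def2-TZVP, which on the same geometries gives -73.1 kcal/mol.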